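Question: for the step `C[C@@H:2]1[O:3][C:6](=O)[CH2:5][CH:7]=[C:4]1Oc1ccccc1>>C/[CH:2]=[C:4](/Oc1ccccc1)[CH:7]=[CH2:5].O=[C:6]=[O:3]`, how high is the barrier and what does the transition state look like?

Seeing the ring, the forecaster thought that C2-O3 and C5-C6 would stretch in a single event, with the C7-C4 double bond shifting to release a conjugated diene and carbon dioxide. The forecaster reasoned that positive charge building on C2 should spread across C4 and C7, a mistake for C4, since allylic resonance carries the charge to C7 and not to the middle carbon. That charge was thought to be relieved further by the phenoxy oxygen and the methyl group, probably wrongly for the oxygen, which sits on that middle carbon and cannot share the charge by resonance. The departing oxygen at the other end should take up the complementary negative charge. The forecaster concluded that the carbon-oxygen cleavage would run ahead of the carbon-carbon cleavage, with C2-O3 clearly the longer of the two distances at the transition state. Both bonds should be only partly broken and the diene only partly formed at that point, so the forecaster expected a central transition state. Having assumed that both relieve the charge, the forecaster judged that the phenoxy and methyl groups should ease the polar path, and it reasoned that breaking two bonds in one step should still carry a large intrinsic cost. From this balance it guessed one figure for the barrier and one length for each of the two bonds.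

The step drawn here, read from left to right, is a retro-hetero-Diels-Alder loss of carbon dioxide from a 3,6-dihydro-2-pyranone to a diene.

The structures as drawn fix the atoms involved. C2 carries the methyl group and is joined to C4, which bears the phenoxy group. O3 links C2 to the carbonyl carbon C6, and the methylene carbon C5 stands between C6 and C7. C5-C6 breaks and C2-O3 breaks. In the same step C5-C7 rises to a double bond, C4-C2 rises to a double bond, O3-C6 rises to a double bond and C7-C4 drops to a single bond. The methyl and phenoxy groups stay where they are, on the four-carbon chain of the diene, and C6 leaves with O3 and its carbonyl oxygen as carbon dioxide.

The carbon-carbon bond comes up for inspection now. The optimised structures begin with C5-C6 measuring 1.52 Å at the reactant end of the path. Next along the path comes C5-C6 measuring 1.75 Å at the transition state. The forecast of 2.02 Å for C5-C6 was 0.27 Å too long.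

On the oxygen side the calculation has C2-O3 measuring 1.43 Å at the reactant end of the path, and then C2-O3 measuring 2.25 Å at the transition state. The forecast of 2.30 Å for C2-O3 was 0.05 Å too long, which counts as a hit.

Distances alone leave open how far each bond has travelled, and for that question by bond order is meant the Wiberg bond order in the IAO basis, by charge the IAO charge, at B3LYP-D3(BJ)/def2-SVP. The computed structure has C5-C6 with a bond order of 0.64 at the transition state and C2-O3 with a bond order of 0.25. Around them stand C5-C7 with a bond order of 1.27, C4-C2 with a bond order of 1.36 and O3-C6 with a bond order of 1.49. C5-C6 has covered 34% of the way to its product bond order, while C2-O3 has covered 73% of the way to its product bond order. On average the two breaking bonds stand at 53% of their change in bond order. At the transition state, C2-O3 is further along than C5-C6, and along the path the bonds change in one stage.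

Now the look of the saddle point as a whole. The blind forecast that the transition state would be central holds: this is a central transition state.

What remains is the energy. Unless something else is named, an energy here is an electronic energy at PBE0-D3(BJ)/def2-TZVP on geometries from B3LYP-D3(BJ)/def2-SVP in the gas phase, and a barrier is counted from the reactant at its lowest located minimum. The balance between the two sides of the step is a 5.9 kcal/mol reaction energy in electronic energy between the separate, relaxed molecules of the two sides at PBE0-D3(BJ)/def2-TZVP//B3LYP-D3(BJ)/def2-SVP in the gas phase. Going from the gas phase to a conductor-like polarizable continuum model of acetonitrile at B3LYP-D3(BJ)/def2-SVP, in electronic energy, lowers the barrier, counted from the reactant at its lowest located minimum, by 2.7 kcal/mol. The barrier in electronic energy above the reactant at its lowest located minimum in the gas phase, always with the saddle point and the minima on both sides as optimised at B3LYP-D3(BJ)/def2-SVP, comes to 43.7 kcal/mol at B3LYP-D3(BJ)/def2-SVP, 44.4 kcal/mol at B3LYP/6-31G(d), 52.6 kcal/mol at M06-2X/def2-TZVP, 51.9 kcal/mol at ωB97X-D/def2-SVP and 47.7 kcal/mol at PBE0-D3(BJ)/def2-TZVP. The blind forecast of 35.0 kcal/mol for the barrier in electronic energy above the reactant at its lowest located minimum at PBE0-D3(BJ)/def2-TZVP//B3LYP-D3(BJ)/def2-SVP in the gas phase was 12.7 kcal/mol too low.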